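Which bonds have to be made and which broken in `C/[N+:5]([CH2-:1])=[CH:2]\[C:8](C)=O.C1CC1[C:4]#[CH:6]>>C[N:5]1[CH2:1][C:4](C2CC2)=[CH:6][C@@H:2]1[C:8](C)=O`?

As drawn, from left to right, this step is a 1,3-dipolar cycloaddition of an azomethine ylide to an alkyne.

Two bonds form, C2-C6 and C1-C4. The drawing has none that breaks.

What are the two molecules? The ylide is a chain of C1, N5 and C2. N5 bears the formal positive charge, a methyl group and a double bond to C2, and C1 is a methylene end with the formal negative charge. C2 bears one hydrogen and C8, the carbonyl carbon of an acetyl group. The partner is a terminal alkyne: C6 bears one hydrogen, and C4 bears a cyclopropyl group.

What does the product look like? A five-membered ring closes through N5, C1, C4, C6 and C2. C4-C6, a triple bond in the alkyne, is a double bond in the ring. N5 is neutral, with three single bonds, and C1 is a methylene group between N5 and C4. C2 is a stereocentre, with a hydrogen, the acetyl group, N5 and C6 as its four substituents, and the product is drawn with one configuration there.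

As its zero a barrier has the separated molecules; the geometries are those optimised in the gas phase, and a solvent model enters by single-point energies on them; barriers are told in electronic energy, at B3LYP-D3(BJ)/def2-SVP. From the gas phase to a conductor-like polarizable continuum model of toluene this step's barrier goes from 3.4 kcal/mol to 5.0 kcal/mol, and the shift is +1.6 kcal/mol. Among the steps counted for the class, 142 in all, the same change of medium shifts the barrier by +1.4 kcal/mol in the median, and by +1.0 kcal/mol to +1.7 kcal/mol in eight of ten; this step, itself counted, lies within that span. As for a further step of this class, the barrier in the conductor-like model of toluene is estimated as the one in the gas phase plus 1.4 kcal/mol; that estimate has a margin of 0.4 kcal/mol (so far does the span reach from its median); that margin is on the change of medium alone. Carried out on this step, the rule gives 3.4 kcal/mol plus 1.4 kcal/mol, that is 4.8 kcal/mol, and the calculation in the conductor-like model of toluene has 5.0 kcal/mol; the gap, 0.2 kcal/mol, lies inside the margin; without the 1.4 kcal/mol of the rule the gap is 1.6 kcal/mol.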